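Look at what sits on the reacting atoms in this reaction: `N[C:1](=[CH2:4])[C:7]1(O)O[CH2:8]1.[H][H]>>N/[C:1]([CH3:4])=[C:7](\O)O[CH3:8]`. What do you see on the left? C1 carries an amino group and a double bond to the methylene end C4. Its neighbour C7 carries a hydroxyl group and belongs to a three-membered ring with an oxygen atom and the methylene carbon C8. The other molecule is plain dihydrogen, with its atoms named Ha and Hb.

And on the right? C4 is now a methyl carbon, C8 is a methyl carbon on the oxygen, and C1 and C7 are joined by a double bond. Which bonds change, then? C8-Hb forms and C4-Ha forms, while Hb-Ha breaks. C8-C7 breaks, so the three-membered ring opens. C4-C1 drops to a single bond and C7-C1 rises to a double bond. Follow the atoms round: C8, Hb, Ha, C4, C1, C7. At the saddle point these reacting atoms form a ring of six atoms.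

The saddle point and the minima on both sides were optimised at B3LYP-D3(BJ)/def2-SVP in the gas phase. How high is this step at that level, and how far does the number differ at other levels on those structures? Barriers are counted from the separated molecules; unless something else is named they are given in electronic energy, in the gas phase, at B3LYP-D3(BJ)/def2-SVP.

What does the single point with the same basis set do to the barrier? Going from B3LYP-D3(BJ)/def2-SVP to B3LYP/def2-SVP//B3LYP-D3(BJ)/def2-SVP, in electronic energy in the gas phase, raises the barrier, counted from the separated molecules, by 2.7 kcal/mol. And the single point with another functional and another basis set? Going from B3LYP-D3(BJ)/def2-SVP to ωB97M-V/def2-TZVP//B3LYP-D3(BJ)/def2-SVP, in electronic energy in the gas phase, raises the barrier, counted from the separated molecules, by 8.7 kcal/mol.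

Now for the barriers themselves. The barrier in electronic energy above the separated molecules in the gas phase, always with the saddle point and the minima on both sides as optimised at B3LYP-D3(BJ)/def2-SVP, comes to 55.8 kcal/mol at B3LYP-D3(BJ)/def2-SVP, 58.5 kcal/mol at B3LYP/def2-SVP and 64.5 kcal/mol at ωB97M-V/def2-TZVP.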